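Question: how high is the barrier of the shift that turns `C1CC([C:2]([CH2:1][CH2:3][CH:9]=[CH2:6])=[CH2:8])C1` into `C1CC([C:2](=[CH2:1])[CH2:8][CH2:6][CH:9]=[CH2:3])C1`, and how does the number depend on the way it is quoted?

Start with the groups on the reacting atoms. C2 carries a cyclobutyl ring, a methylene end C8 through a double bond, and the methylene C1. C1 is joined to C3, C3 to C9, and C9 bears the terminal methylene C6 through a double bond. The drawn structures then fix the changes. C6-C8 forms and C3-C1 breaks. C9-C3 rises to a double bond and C1-C2 rises to a double bond. C6-C9 drops to a single bond and C2-C8 drops to a single bond. At the transition state the reacting atoms form a ring of six atoms in a chair shape. The cyclobutyl group stays on C2 on both sides of the arrow.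

The forecaster reasoned that the cyclobutyl group stays on an interior carbon of the diene and would cost little in the chair. It thought that an alkyl group at this position should stabilise the radical-like allyl character at the transition state (probably a mistake, since an allyl radical carries its unpaired electron on the end carbons and C2 is the middle one), so that the barrier should lie somewhat below that of the unsubstituted parent diene. For the reaction energy the forecaster argued that both sides have the same constitution, so the value should be close to zero. It expected the product to sit marginally above the reactant through a gauche arrangement about the new bond.

For the energies a convention is needed: the level is ωB97M-V/def2-TZVP//B3LYP-D3(BJ)/def2-SVP in the gas phase and the energies are given in electronic energy, unless something else is named; a barrier is counted from the reactant at its lowest located minimum. For the saddle point the calculation gives a 38.1 kcal/mol barrier in electronic energy above the reactant at its lowest located minimum at ωB97M-V/def2-TZVP//B3LYP-D3(BJ)/def2-SVP in the gas phase. On the height of the climb, the blind forecast of 32.0 kcal/mol for the barrier in electronic energy above the reactant at its lowest located minimum at ωB97M-V/def2-TZVP//B3LYP-D3(BJ)/def2-SVP in the gas phase came out 6.1 kcal/mol too low. The two sides are separated by a 0.0 kcal/mol reaction energy in electronic energy between the separate, relaxed molecules of the two sides at ωB97M-V/def2-TZVP//B3LYP-D3(BJ)/def2-SVP in the gas phase. The blind forecast of 0.5 kcal/mol for the reaction energy in electronic energy between the separate, relaxed molecules of the two sides at ωB97M-V/def2-TZVP//B3LYP-D3(BJ)/def2-SVP in the gas phase came out 0.5 kcal/mol too high, which counts as a hit.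

Now the same saddle point at other levels of theory: on the geometries optimised at B3LYP-D3(BJ)/def2-SVP, the saddle point's and those of the minima on both sides, the barrier in electronic energy above the reactant at its lowest located minimum in the gas phase comes to 32.9 kcal/mol at B3LYP-D3(BJ)/def2-SVP, 35.4 kcal/mol at M06-2X/6-31G(d), 38.1 kcal/mol at ωB97X-D/6-311+G(d,p), 38.3 kcal/mol at ωB97X-D/def2-SVP and 38.1 kcal/mol at ωB97M-V/def2-TZVP. Against the level of the geometry, going from B3LYP-D3(BJ)/def2-SVP to M06-2X/6-31G(d)//B3LYP-D3(BJ)/def2-SVP, in electronic energy in the gas phase, raises the barrier, counted from the reactant at its lowest located minimum, by 2.6 kcal/mol. With another functional, going from B3LYP-D3(BJ)/def2-SVP to ωB97X-D/def2-SVP//B3LYP-D3(BJ)/def2-SVP, in electronic energy in the gas phase, raises the barrier, counted from the reactant at its lowest located minimum, by 5.5 kcal/mol. In the bigger basis set, going from B3LYP-D3(BJ)/def2-SVP to ωB97X-D/6-311+G(d,p)//B3LYP-D3(BJ)/def2-SVP, in electronic energy in the gas phase, raises the barrier, counted from the reactant at its lowest located minimum, by 5.2 kcal/mol.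

The medium comes last. For toluene, going from the gas phase to a conductor-like polarizable continuum model of toluene at B3LYP-D3(BJ)/def2-SVP, in electronic energy, moves the barrier, counted from the reactant at its lowest located minimum, by 0.2 kcal/mol, which counts as about the same, and going from the gas phase to the SMD (solvation model based on density) continuum model of toluene at B3LYP-D3(BJ)/def2-SVP, in electronic energy, moves the barrier, counted from the reactant at its lowest located minimum, by 0.1 kcal/mol, which counts as about the same. For acetonitrile, going from the gas phase to a conductor-like polarizable continuum model of acetonitrile at B3LYP-D3(BJ)/def2-SVP, in electronic energy, moves the barrier, counted from the reactant at its lowest located minimum, by 0.4 kcal/mol, which counts as about the same, and going from the gas phase to the SMD (solvation model based on density) continuum model of acetonitrile at B3LYP-D3(BJ)/def2-SVP, in electronic energy, moves the barrier, counted from the reactant at its lowest located minimum, by 0.1 kcal/mol, which counts as about the same.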